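Here is the step as drawn, and you can begin by reading off the groups: `CCC1=[C:8](C(=O)OC)[C@H:3]2[N:2]=[N:1][C@:5]1(C)[N:9]=[N:6]2>>CCc1[c:5](C)[n:1][n:2][cH:3][c:8]1C(=O)OC.[N:6]#[N:9]`. What sits at the reacting atoms? C5 carries a methyl group, and its carbon neighbour in the ring bears an ethyl group. C3 carries a hydrogen, and its carbon neighbour C8 bears a methyl ester group.

As drawn, from left to right, this step is a retro-Diels-Alder loss of dinitrogen from the bicyclic adduct of an azine and an alkyne.

What is the molecule on the left? You have a bicycle with C3 and C5 as its bridgeheads. Three bridges of two atoms each join them: N2-N1, N9-N6, and the pair of C8 and the ethyl-bearing carbon. Each of these bridges is drawn with a double bond.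

What stands on the right? You find two molecules. One is `CCc1c(C(=O)OC)cnnc1C`, a six-membered ring with two neighbouring nitrogen atoms, carrying an ethyl, a methyl and a methyl ester group. The other is `N#N`, a diatomic molecule.

Which bonds are gone? C5-N9 breaks, and N6-C3 breaks. Those two losses cut the N9-N6 bridge away from both bridgeheads. Which bonds are new? Go through the labelled atoms pair by pair, and you find no pair bonded on the right that is unbonded on the left. The changes among the remaining partners are changes of bond order. N9-N6 rises to a triple bond. Now write the product ring with alternating single and double bonds: C5-N1 rises to a double bond, C3-N2 rises to a double bond, and N2-N1 drops to a single bond.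

A reaction energy is the difference between the separate, relaxed molecules of the two sides; the comparison is of electronic energies in the gas phase; both levels are run on one set of geometries, from B3LYP-D3(BJ)/def2-SVP. For this step the calculation gives a reaction energy of -60.2 kcal/mol at B3LYP/def2-SVP and of -55.0 kcal/mol at B3LYP-D3(BJ)/def2-SVP; the shift is +5.2 kcal/mol. For this class (44 counted steps), the shift has its median at +5.1 kcal/mol; +5.0 kcal/mol to +5.3 kcal/mol holds eight of ten; this step, one of those counted, lies inside that span. For a further step in this class, its reaction energy at B3LYP/def2-SVP plus 5.1 kcal/mol stands for the one at B3LYP-D3(BJ)/def2-SVP, allowing 0.2 kcal/mol, that span's farthest reach from its median; that margin is on the change of level alone. This step by the rule: -60.2 kcal/mol plus 5.1 kcal/mol comes to -55.1 kcal/mol; at B3LYP-D3(BJ)/def2-SVP the calculation gives -55.0 kcal/mol; the two values lie 0.1 kcal/mol apart, inside the margin.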